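Bonds to make and break in `CCO/[CH:1]=[CH:6]\[CH2:2][N:8]=[N+:5]=[N-:9]>>CCO[C@@H:1]([CH:6]=[CH2:2])[N:9]=[N+:5]=[N-:8]`: N9-C1 forms and N8-C2 breaks. As drawn, from left to right, this step is a [3,3]-sigmatropic shift of an allylic azide (Winstein rearrangement). The reactant has an ethoxy oxygen and one hydrogen on C1, which is doubly bonded to C6; C6 carries one hydrogen and joins C2, a methylene carbon holding the azide through N8. The ethoxy oxygen and C2 are drawn cis across C6-C1. The azide is a chain of three nitrogens, N8, N5 and N9, with the positive charge on N5 and the negative charge on N9. In the product, C1 holds the ethoxy oxygen, one hydrogen, C6 and N9, four different groups, and is drawn as a stereocentre. C6-C1 drops to a single bond and C2-C6 rises to a double bond, with C2 as a methylene end. N8 is now the free end of the azide and carries the negative charge. All barriers rest on electronic energies from B3LYP-D3(BJ)/def2-SVP; the zero of every barrier is the reactant at its lowest located minimum; no structure was relaxed in a solvent model: each such model acts on the gas-phase geometries as they are. The barrier of this step is 21.7 kcal/mol in the gas phase, 20.0 kcal/mol in a conductor-like polarizable continuum model of toluene, and the shift is -1.7 kcal/mol. Looking at all 140 counted steps of this class, this change of medium moves the barrier by -0.9 kcal/mol in the median; -1.4 kcal/mol to -0.4 kcal/mol covers eight of ten steps; this step, itself counted, lies below that span. Turning to a further step of this class, the barrier in the gas phase less 0.9 kcal/mol serves as the estimate of the one in the conductor-like model of toluene, the margin being 0.5 kcal/mol (so far does the span reach from its median); what the margin covers is the shift's spread among the counted steps, not a model's error; more than half of the median shift is margin here (0.5 kcal/mol of 0.9 kcal/mol): the direction carries to a further step, the size much less so. Taking this step as the case, 21.7 kcal/mol less 0.9 kcal/mol is 20.8 kcal/mol, while the conductor-like model of toluene gives 20.0 kcal/mol, a distance of 0.8 kcal/mol, outside the margin; the barrier in the gas phase, left as it is, lies 1.7 kcal/mol from the value computed in the conductor-like model of toluene.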